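Study notes, starting with the groups at the reacting atoms, straight off the drawing: `C1CC([C:2]([CH:6]=[C:10]=[O:4])=[O:7])C1.CO[C:1]#[CH:9]>>CO[c:1]1[o:7][c:2](C2CCC2)[cH:6][c:10](=[O:4])[cH:9]1`. The step drawn here, read from left to right, is a [4+2] cycloaddition of an alpha-oxoketene with an alkyne to a 4H-pyran-4-one.

The oxoketene has a backbone of three carbons. C10 is the ketene carbon: it is double-bonded to O4 and to C6 and carries nothing else. C6 is the other ketene carbon and bears one hydrogen. A single bond joins C6 to C2, the ketone carbon, which holds O7 as its carbonyl oxygen. The third substituent on C2 is a cyclobutyl ring of four carbons, attached through one ring carbon, and no bond inside that ring changes.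

The alkyne is terminal, with two different ends. C1 carries the methoxy group through its oxygen, and C9 carries one hydrogen. C1-C9 is the triple bond between them.

Two bonds form, and each joins the two molecules. O7-C1 forms between the carbonyl oxygen and the alkyne carbon with the methoxy group. C10-C9 forms between the ketene carbon and the alkyne carbon with the hydrogen. So the oxoketene supplies the four atoms O7, C2, C6 and C10, and the alkyne supplies C1 and C9.

The drawn bonds within those atoms rearrange. O7-C2 drops to a single bond. C2-C6 rises to a double bond. C6-C10 drops to a single bond. C1-C9 drops to a double bond. O4 is drawn doubly bonded to C10 on both sides of the arrow. Every atom of both molecules stays in the one product.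

What is new in the product is a six-membered ring of five carbons and O7. C1 now bears the methoxy group and O7, C2 bears the cyclobutyl ring and O7, C10 is the ring carbonyl carbon, and C6 and C9 each keep their hydrogen.

Counted from the separated molecules; in this class two molecules meet at the saddle point; all at B3LYP-D3(BJ)/def2-SVP, geometries and harmonic frequencies too, as ideal gases at 298.15 K and 1 atm each. A Gibbs free energy of activation adds to the electronic barrier the changes in zero-point energy, thermal enthalpy and, times minus the temperature, entropy. In electronic energy 2.9 kcal/mol, in free energy 15.6 kcal/mol: this reaction's correction comes to +12.7 kcal/mol. By itself the entropy term is +12.0 kcal/mol: two molecules that moved freely are one unit at the saddle point, and that motion is now vibration. 239 reactions of the class are counted: their median correction is +12.7 kcal/mol, and four of five run from +11.4 kcal/mol to +13.9 kcal/mol; here it lies inside that range. What to try on a further reaction of the class: add 12.7 kcal/mol, allow a margin of 1.3 kcal/mol; at least four cases in five stayed inside that. Here: 2.9 kcal/mol plus 12.7 kcal/mol makes 15.6 kcal/mol, against 15.6 kcal/mol computed: 0.0 kcal/mol apart, inside the margin.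

How often such an estimate holds was counted on some computed cases of the class; for further cases it may hold less often.

With the geometries unchanged, a better level, ωB97M-V/def2-TZVP, gives this step an electronic barrier of 10.0 kcal/mol.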